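In `CO[C:5](=[S:6])[O:4][c:3]1ccc(-c2ccccc2F)cc1>>CO[C:5]([S:6][c:3]1ccc(-c2ccccc2F)cc1)=[O:4]`, C3-S6 forms and C3-O4 breaks. In the same step O4-C5 rises to a double bond and C5-S6 drops to a single bond. C3 is a ring carbon that bears O4 on the left of the arrow and S6 on the right. Opposite C3 in that ring stands a second benzene ring with a fluorine on the carbon next to the link between the two rings. C5 carries a methoxy group on both sides of the arrow.

The step drawn here, read from left to right, is a 1,3 shift of an aryl group from oxygen to sulfur in O-aryl thiono compounds.

The saddle point between these two structures and the minima on both sides were optimised at B3LYP-D3(BJ)/def2-SVP. Every other level is a single point on those optimised structures.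

How high does the saddle point stand above the reactant, and what energy separates reactant and product? Energies are given in electronic energy at B3LYP-D3(BJ)/def2-SVP in the gas phase and a barrier is counted from the reactant at its lowest located minimum, unless something else is named. The calculation finds a 43.7 kcal/mol barrier at B3LYP-D3(BJ)/def2-SVP in the gas phase, in electronic energy, above the reactant at its lowest located minimum for this step. For the passage from reactant to product it finds a -13.0 kcal/mol reaction energy at B3LYP-D3(BJ)/def2-SVP in the gas phase, in electronic energy, between the reactant and the product, each at its lowest located minimum.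

How far does the barrier differ from this number at the other levels? Taking the basis set alone to begin with, what does B3LYP-D3(BJ)/def2-TZVP give? In this single point the step comes out with a 41.5 kcal/mol barrier at B3LYP-D3(BJ)/def2-TZVP//B3LYP-D3(BJ)/def2-SVP in the gas phase, in electronic energy, above the reactant at its lowest located minimum. Its computed counterpart for the product side is a -15.9 kcal/mol reaction energy at B3LYP-D3(BJ)/def2-TZVP//B3LYP-D3(BJ)/def2-SVP in the gas phase, in electronic energy, between the reactant and the product, each at its lowest located minimum. With B3LYP-D3(BJ)/def2-SVP as the reference, B3LYP-D3(BJ)/def2-TZVP//B3LYP-D3(BJ)/def2-SVP gives a barrier, counted from the reactant at its lowest located minimum, that is 2.2 kcal/mol lower, in electronic energy in the gas phase.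

And at B3LYP-D3(BJ)/6-31G(d)? This single point assigns the step a 42.6 kcal/mol barrier at B3LYP-D3(BJ)/6-31G(d)//B3LYP-D3(BJ)/def2-SVP in the gas phase, in electronic energy, above the reactant at its lowest located minimum. The product side comes with a -13.5 kcal/mol reaction energy at B3LYP-D3(BJ)/6-31G(d)//B3LYP-D3(BJ)/def2-SVP in the gas phase, in electronic energy, between the reactant and the product, each at its lowest located minimum. With B3LYP-D3(BJ)/def2-SVP as the reference, B3LYP-D3(BJ)/6-31G(d)//B3LYP-D3(BJ)/def2-SVP gives a barrier, counted from the reactant at its lowest located minimum, that is 1.1 kcal/mol lower, in electronic energy in the gas phase.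

What does B3LYP/6-31G(d) give on the same structures? The step stands at a 42.7 kcal/mol barrier at B3LYP/6-31G(d)//B3LYP-D3(BJ)/def2-SVP in the gas phase, in electronic energy, above the reactant at its lowest located minimum. For the product the computed entry is a -13.4 kcal/mol reaction energy at B3LYP/6-31G(d)//B3LYP-D3(BJ)/def2-SVP in the gas phase, in electronic energy, between the reactant and the product, each at its lowest located minimum.

Two levels remain, both with a second functional. What does ωB97X-D/6-311+G(d,p) give? The saddle point now carries a 45.2 kcal/mol barrier at ωB97X-D/6-311+G(d,p)//B3LYP-D3(BJ)/def2-SVP in the gas phase, in electronic energy, above the reactant at its lowest located minimum. The product side has a -15.3 kcal/mol reaction energy at ωB97X-D/6-311+G(d,p)//B3LYP-D3(BJ)/def2-SVP in the gas phase, in electronic energy, between the reactant and the product, each at its lowest located minimum. With B3LYP-D3(BJ)/def2-SVP as the reference, ωB97X-D/6-311+G(d,p)//B3LYP-D3(BJ)/def2-SVP gives a barrier, counted from the reactant at its lowest located minimum, that is 1.5 kcal/mol higher, in electronic energy in the gas phase.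

And ωB97X-D/def2-TZVP? This last single point assigns the step a 45.7 kcal/mol barrier at ωB97X-D/def2-TZVP//B3LYP-D3(BJ)/def2-SVP in the gas phase, in electronic energy, above the reactant at its lowest located minimum. Reactant and product are separated by a -15.3 kcal/mol reaction energy at ωB97X-D/def2-TZVP//B3LYP-D3(BJ)/def2-SVP in the gas phase, in electronic energy, between the reactant and the product, each at its lowest located minimum. With B3LYP-D3(BJ)/def2-SVP as the reference, ωB97X-D/def2-TZVP//B3LYP-D3(BJ)/def2-SVP gives a barrier, counted from the reactant at its lowest located minimum, that is 2.0 kcal/mol higher, in electronic energy in the gas phase.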